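`FC(F)C[C:2](CC(F)F)=[O+:9][O-:6].[OH2:5]`

C2-O5, O6-H5 and O5-H5: which of these have to be made and which broken in `FC(F)C[C:2](CC(F)F)=[O+:9][O-:6].[OH2:5]>>FC(F)C[C:2](CC(F)F)([O:9][OH:6])[OH:5]`? As drawn, from left to right, this step is an addition of the O-H bond of a single water or alcohol molecule across a carbonyl oxide, computed in the gas phase.

C2-O5 and O6-H5 are the two new bonds on the product side, and O5-H5 is the bond that is gone. H5 passes from O5 to O6.

What are the two molecules on the left? The carbonyl oxide has C2 doubly bonded to O9, and O9 singly bonded to the terminal O6. O9 carries a formal positive charge and O6 a formal negative charge. Its partner is one water molecule, with O5 as its oxygen and H5 as its reacting hydrogen.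

What stands on the right? The product is one neutral molecule, in which C2-O9 drops to a single bond. C2 holds a hydroxy group through O5 and a hydroperoxy group through O9, and O6 at the end of that group carries H5.

What else sits at the reacting atoms? C2 carries two identical side chains, each a methylene group bonded to a carbon with two fluorines and one hydrogen. On the left, C2 has three neighbours: O9 and the two methylene carbons. On the right, it has four, with O5 as the added neighbour.

The geometries come from B3LYP-D3(BJ)/def2-SVP and stay the same at both levels; by reaction energy is meant the difference between the separate, relaxed molecules of the two sides; the comparison is of electronic energies in the gas phase. From B3LYP-D3(BJ)/def2-SVP to B3LYP-D3(BJ)/def2-TZVP this step's reaction energy goes from -50.0 kcal/mol to -39.8 kcal/mol; the shift is +10.2 kcal/mol. Over 95 counted steps of this class, the same change of level shifts the reaction energy by +8.8 kcal/mol in the median, by +6.6 kcal/mol to +10.3 kcal/mol in eight of ten; this step is among those counted and lies inside that span. For a further step in this class, its reaction energy at B3LYP-D3(BJ)/def2-SVP plus 8.8 kcal/mol stands for the one at B3LYP-D3(BJ)/def2-TZVP, usually to within 2.2 kcal/mol (how far the span above reaches from its median); it is the shift's spread that the margin measures: how near either level comes to the true value is another matter. This step by the rule: -50.0 kcal/mol plus 8.8 kcal/mol comes to -41.2 kcal/mol, against -39.8 kcal/mol at B3LYP-D3(BJ)/def2-TZVP, a gap of 1.4 kcal/mol, inside the margin.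

How often such an estimate holds was counted on some computed cases of the class; for further cases it may hold less often.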